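Notes to self, starting from the drawing: `C[Si](C)(C)[C:1](/[CH:8]=[CH:9]/C)=[CH:2]/[CH3:5]>>C[Si](C)(C)/[C:1](=[CH:8]/[CH2:9]C)[CH:2]=[CH2:5]`. The trimethylsilyl group sits on C1, the carbon between C2 and C8. C2 carries C5, a methyl carbon, and C5 holds H5, the hydrogen that moves. At the other end of the chain, C9 is joined to C8 and carries a methyl group of its own. H5-C9 forms and H5-C5 breaks. C5-C2 rises to a double bond and so does C1-C8, while C2-C1 drops to a single bond and so does C8-C9.

As drawn, from left to right, this step is a [1,5]-sigmatropic hydrogen shift.

The forecaster reasoned that this shift would be an intrinsically high-energy event. It thought the barrier would lie above a simple rotation and below cleavage of a carbon-hydrogen bond. It reasoned that the silyl group on C1 would ride along as a spectator. It assumed that the alkyl groups and the silyl group would add some cost at the saddle point and leave its electronic character alone. The forecaster reasoned that alkene substitution would govern the reaction energy. It argued that the terminal methylene at C5 would cost one alkyl substituent on an alkene. It thought conjugation would stay on both sides of the step, so the step should be uphill.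

Now the height of the climb. Energies are given in electronic energy at ωB97M-V/def2-TZVP//B3LYP-D3(BJ)/def2-SVP in the gas phase and a barrier is counted from the reactant at its lowest located minimum, unless something else is named. For this saddle point the calculation gives a barrier of 39.5 kcal/mol at ωB97M-V/def2-TZVP//B3LYP-D3(BJ)/def2-SVP in the gas phase, in electronic energy, above the reactant at its lowest located minimum. The blind forecast of 36.0 kcal/mol for the barrier in electronic energy above the reactant at its lowest located minimum at ωB97M-V/def2-TZVP//B3LYP-D3(BJ)/def2-SVP in the gas phase turned out 3.5 kcal/mol too low.

Next question: where the count starts. Swapping the zero gives a barrier of 39.5 kcal/mol at ωB97M-V/def2-TZVP//B3LYP-D3(BJ)/def2-SVP in the gas phase, in electronic energy, above the minimum at the reactant end of the path.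

Then the levels, on the same geometries. One set of structures, the saddle point and the minima on both sides as optimised at B3LYP-D3(BJ)/def2-SVP, gives a barrier in electronic energy above the reactant at its lowest located minimum in the gas phase of 35.5 kcal/mol at B3LYP-D3(BJ)/def2-SVP, 39.3 kcal/mol at M06-2X/def2-TZVP, 34.7 kcal/mol at PBE0-D3(BJ)/def2-TZVP, 38.9 kcal/mol at ωB97X-D/6-311+G(d,p) and 39.5 kcal/mol at ωB97M-V/def2-TZVP. The shifts against the geometry's own level go down one at a time. Set against B3LYP-D3(BJ)/def2-SVP, M06-2X/def2-TZVP//B3LYP-D3(BJ)/def2-SVP raises the barrier, counted from the reactant at its lowest located minimum, by 3.8 kcal/mol; both barriers are in electronic energy in the gas phase. Likewise, set against B3LYP-D3(BJ)/def2-SVP, ωB97X-D/6-311+G(d,p)//B3LYP-D3(BJ)/def2-SVP raises the barrier, counted from the reactant at its lowest located minimum, by 3.4 kcal/mol; both barriers are in electronic energy in the gas phase. Then, set against B3LYP-D3(BJ)/def2-SVP, PBE0-D3(BJ)/def2-TZVP//B3LYP-D3(BJ)/def2-SVP moves the barrier, counted from the reactant at its lowest located minimum, by 0.8 kcal/mol: the two values count as about the same; both barriers are in electronic energy in the gas phase.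

Last, where the step leads. It ends with a reaction energy of 2.9 kcal/mol at ωB97M-V/def2-TZVP//B3LYP-D3(BJ)/def2-SVP in the gas phase, in electronic energy, between the minima at the two ends of the path. The step also has a reaction energy of 2.9 kcal/mol at ωB97M-V/def2-TZVP//B3LYP-D3(BJ)/def2-SVP in the gas phase, in electronic energy, between the reactant and the product, each at its lowest located minimum. The calculation adds a reaction energy of 3.5 kcal/mol at B3LYP-D3(BJ)/def2-SVP in the gas phase, in electronic energy, between the minima at the two ends of the path. The blind forecast of 3.0 kcal/mol for the reaction energy in electronic energy between the reactant and the product, each at its lowest located minimum at ωB97M-V/def2-TZVP//B3LYP-D3(BJ)/def2-SVP in the gas phase turned out 0.1 kcal/mol too high, which counts as a hit.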